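Take the reaction as drawn and read what stands on each reacting atom: `O=[C:9]=[CH:6]F.CCOC[CH:7]=[O:5]>>CCOC[C@H:7]1[C@H:6](F)[C:9](=O)[O:5]1`. The step drawn here, read from left to right, is a [2+2] cycloaddition of a ketene with a carbonyl compound to a beta-lactone.

What does the ketene `O=[C:9]=[CH:6]F` bring? C9 is its central carbon: it has a double bond to its terminal oxygen, a double bond to C6, and nothing else. C6 carries one hydrogen and a fluorine atom. And the aldehyde `CCOC[CH:7]=[O:5]`? Its carbonyl group is the pair C7 and O5, joined by a double bond, and O5 is bound to C7 alone. C7 carries one hydrogen and a methylene carbon. That methylene carbon bears an ethoxy group, so the ether oxygen stands one carbon away from C7.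

Which bonds change? You have two new bonds to find, and each joins an atom of the ketene to an atom of the aldehyde. C6-C7 forms, a new carbon-carbon bond. C9-O5 forms, a new carbon-oxygen bond. C6-C9 drops to a single bond. C7-O5 drops to a single bond. The double bond from C9 to its terminal oxygen stays as drawn, and no atom leaves either molecule.

What is new in the product `CCOC[C@@H:7]1[O:5][C:9](=O)[C@H:6]1F`? You now see a four-membered ring of C6, C7, O5 and C9, with stereocentres at C6 and C7. In that ring, C9 is a carbonyl carbon, C6 bears the fluorine and its hydrogen, C7 bears its hydrogen and the ethoxy-carrying methylene carbon, and O5 links C7 to C9.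

Electronic energies in the gas phase, barriers from the separated molecules; both levels on geometries from B3LYP-D3(BJ)/def2-SVP. From B3LYP/def2-SVP to B3LYP-D3(BJ)/def2-SVP this step's barrier goes from 13.7 kcal/mol to 8.7 kcal/mol: by -5.0 kcal/mol. Among the 357 steps of its class computed alike the median move is -5.8 kcal/mol; between -7.6 kcal/mol and -4.4 kcal/mol lie eight of ten: this step lies inside that span. For a next step of this class computed alike: add the class's median to the barrier at B3LYP/def2-SVP and allow for 1.8 kcal/mol: so near the sum came to the barrier at B3LYP-D3(BJ)/def2-SVP in eight of ten or more of these steps. This step's own sum, 7.9 kcal/mol, misses its barrier at B3LYP-D3(BJ)/def2-SVP by 0.8 kcal/mol: within the allowance.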